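`CC(C)(C1CCC1)[c:8]1[n:2][s:1][c:3](=O)[o:7]1>>CC(C)(C1CCC1)[C:8]#[N+:2][S-:1].O=[C:3]=[O:7]`

`CCC(=O)C(C)(C)[c:8]1[n:2][s:1][c:3](=O)[o:7]1>>CCC(=O)C(C)(C)[C:8]#[N+:2][S-:1].O=[C:3]=[O:7]`

One class holds both reactions shown: taken from left to right as drawn, either one is a loss of carbon dioxide from a 1,3,4-oxathiazol-2-one to a nitrile sulfide.

Both left-hand sides hold the same five-membered ring, with a carbonyl group at one ring carbon and a branched substituent at the other. Around the ring run S1, N2, C8, O7 and C3, and C3 also carries the exocyclic oxygen. Both right-hand sides hold two molecules: carbon dioxide, built from C3, O7 and the exocyclic oxygen, and an open chain in which C8 is joined to N2 and N2 to S1, with a positive formal charge on N2 and a negative one on S1. Two ring bonds are gone on the right: C8-O7 and S1-C3. No new connection between atoms appears. C8-N2, a double bond in the ring as drawn, is a triple bond in the chain, and C3-O7 rises to a double bond. The two members differ in one group. On both sides C8 carries a carbon bearing two methyl groups, and the remaining substituent of that carbon is what changes: a cyclobutyl ring in the cyclobutyl member, joined through a ring carbon, and a propanoyl group in the propanoyl member, joined through its carbonyl carbon. That carbon separates the changed group from C8.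

The structures of reactants and products were optimised once, at B3LYP-D3(BJ)/def2-SVP, and their harmonic frequencies come from that level too; lower means further towards the negative; at 1.0 kcal/mol or less apart, two reaction energies are too close to call; the reaction energies compared come from the single level B3LYP-D3(BJ)/def2-SVP, for the gas phase; both reaction energies are defined alike: the difference between the separate, relaxed molecules of the two sides, with the left-hand side subtracted; in the zero-point-corrected energy each molecule's electronic energy is raised by the zero-point energy of its harmonic vibrations. Taken in electronic energy, the reaction energy is 14.6 kcal/mol in the cyclobutyl member's case and 16.4 kcal/mol in the propanoyl member's: a difference of 1.8 kcal/mol, and the cyclobutyl member lies lower. In the zero-point-corrected energy the reaction energy of the cyclobutyl member is 12.0 kcal/mol and that of the propanoyl member 13.7 kcal/mol: the cyclobutyl member is lower in reaction energy by 1.7 kcal/mol. The propanoyl member's reaction energy less the cyclobutyl member's equals the energy of an exchange on paper, in which the propanoyl member's reaction runs forwards and the cyclobutyl member's backwards. From electronic energy to the zero-point-corrected energy, -2.6 kcal/mol is the shift of the cyclobutyl member's reaction energy and -2.7 kcal/mol that of the propanoyl member's; the difference between the two changes by 0.1 kcal/mol, from +1.8 kcal/mol to +1.7 kcal/mol. For 189 pairs from 157 reactions of the class, a reaction energy shifts by 2.5 kcal/mol in the median, a difference by 0.1 kcal/mol (sizes only); eight in ten differences change by 0.1 kcal/mol at most; a lower member is named in electronic energy in 50 pairs; in the zero-point-corrected energy that member stays lower in 48, gives way in none, and the call is too close in 2; this pair is part of that count. Looking ahead to the next pair of this class, the difference in the zero-point-corrected energy can be put equal to the one in electronic energy, a rule that is off by 0.1 kcal/mol or less eight times out of ten; of the 50 ranked pairs the ranking survives in 48; for a single reaction energy the median shift is 2.5 kcal/mol, two times the difference's 0.1 kcal/mol or more; agreement between the two settings is counted; the accuracy of the harmonic treatment is a separate matter. This pair's own difference changes by 0.1 kcal/mol between the two settings, within the rule's 0.1 kcal/mol; in electronic energy as in the zero-point-corrected energy, the lower reaction energy belongs to the cyclobutyl member.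

How often such an estimate holds was counted on some computed cases of the class; for further cases it may hold less often.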